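On the left of `[BH3-:4][NH3+:7].C/[N:1]=[CH:5]/c1cccc(OC(F)(F)F)c1>>[BH2:4][NH2:7].C[NH:1][CH2:5]c1cccc(OC(F)(F)F)c1`, N1 of the imine carries a methyl group and is doubly bonded to C5, and C5 carries one hydrogen and a benzene ring. That ring bears a trifluoromethoxy group meta to the ring carbon joined to C5. Apart from hydrogen, the methyl group and the ring are the only groups on the two atoms of the imine double bond. The other partner is ammonia borane, in which B4 and N7 are joined by a single bond and each carries three hydrogens. As drawn, B4 bears a formal negative charge and N7 a formal positive one. H4 is one of the three hydrogens on B4, and H7 is one of the three on N7.

On the right of the arrow the formal charges are gone. B4 and N7 each carry two hydrogens in the aminoborane, and N1 carries the methyl group, the former H7 and C5 in the secondary amine. C5 is now a methylene carbon that carries the former H4, its original hydrogen and the ring. So each atom of the imine double bond takes one hydrogen from the borane: N1 takes the one from nitrogen, and C5 takes the one from boron. The arrow covers both transfers in a single step. B4 and N7 stay joined, N1 and C5 stay joined, and the two molecules exchange nothing but these two hydrogens. How high the barrier of this step stands is a question for the calculation.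

Energies are electronic, at B3LYP-D3(BJ)/def2-SVP; the barrier is counted from the complex of the two partners; each number in a solvent rests on single points at the gas-phase geometries and is set against the gas phase; 0.5 kcal/mol or less counts as about the same. For the transfer of H7 and H4, the calculation gives a barrier of 19.7 kcal/mol in the gas phase. With the conductor-like model, acetonitrile raises the barrier by 4.5 kcal/mol; toluene raises it by 2.6 kcal/mol. With SMD, acetonitrile raises the barrier by 5.3 kcal/mol; toluene raises it by 2.9 kcal/mol. The two continuum models part most for acetonitrile: SMD gives a barrier 0.8 kcal/mol higher than the conductor-like model. By charge is meant the IAO charge. The named atoms are N1 and C5 of the imine, B4 and N7 of the borane, and the hydrogens H7 and H4: H7-N7 and B4-H4 break, H7-N1 and H4-C5 form, and C5-N1 drops to a single bond. The named atoms bear about as much charge, whatever its sign, at the transition state as at the reactant end of the path. Of every 100 steps computed alike whose named atoms bear about as much charge, signs aside, at the transition state, acetonitrile in the conductor-like model lowers the barrier in 46, leaves it about the same in 36 and raises it in 18: this step is one of the 18 with the higher barrier; in SMD acetonitrile raises this step's barrier.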